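At the reactant end of the path, before any bond has started to change, two separate molecules are on hand, and the whole step can be read from their drawn structures. The step as drawn is `CC(=O)[C:8]#[N+:9][N-:3]C.FC(F)(F)[C:7]#[N:5]>>CC(=O)[c:8]1[n:9][n:3](C)[c:7](C(F)(F)F)[n:5]1`.

As drawn, from left to right, this step is a 1,3-dipolar cycloaddition of a nitrile imine to a nitrile.

The nitrile imine `CC(=O)[C:8]#[N+:9][N-:3]C` is an open chain with three reacting atoms, C8, N9 and N3. C8 is joined to N9 by a triple bond, and N9 carries the formal positive charge. N3 is singly bonded to N9 and carries the formal negative charge. C8 bears an acetyl group, so the carbonyl carbon of that group is bonded directly to a reacting atom. N3 bears a methyl group. N9 has two neighbours, C8 and N3, and carries no substituent of its own.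

The nitrile `FC(F)(F)[C:7]#[N:5]` brings two reacting atoms, C7 and N5, joined by a triple bond. C7 bears a trifluoromethyl group, whose three fluorine atoms all stand on the carbon bonded to C7. N5 is the terminal atom of the molecule and has C7 as its single neighbour.

Two bonds form in this step. C8-N5 joins the acetyl-bearing carbon to the nitrogen of the nitrile, and N3-C7 joins the methyl-bearing nitrogen to the carbon of the nitrile. No bond breaks as drawn. C8-N9 and N5-C7 are triple bonds in the reactants, and the product, written with localised bonds, has each of them as a double bond.

The product `CC(=O)[c:8]1[n:5][c:7](C(F)(F)F)[n:3](C)[n:9]1` is a five-membered ring of three nitrogen atoms and two carbon atoms, and it carries no formal charges. Around the ring the atoms run C8, N9, N3, C7, N5 and back to C8. All three groups stay where they stood: the acetyl group on C8, between N9 and N5; the trifluoromethyl group on C7, between N3 and N5; and the methyl group on N3, between N9 and C7.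

A bond's progress is the share made of its change in Wiberg bond order from end to end of the path; the energies, electronic, in the gas phase, at B3LYP-D3(BJ)/def2-SVP, count from the complex of the two partners. This step's barrier is 6.3 kcal/mol and its reaction energy -81.4 kcal/mol. At the saddle point C8-N5 measures 2.31 Å (bond order 0.19) and N3-C7 measures 2.16 Å (bond order 0.24). There the two forming bonds have come 16% of their way on the mean; in its class, 47 steps computed alike, the median is 17% and eight of ten lie between 15% and 18%: this step lies at the lower edge of that span, within a point of its end. These steps split at their median reaction energy, -78.0 kcal/mol: the more downhill half has its saddle points at a median of 17%, the other half at 17%: within a point of each other: in this class the two halves do not part; this step is of the more downhill half. Three classes, computed alike and ordered by their median reaction energies, each with that median and, behind it, the median of how far the bonds have come at its saddle points: this step's class, 47 steps: -78.0 kcal/mol, 17%; a concerted [3,3] rearrangement of an O-allylic thiono compound to the S-allylic thiolo compound, 38 steps: -10.3 kcal/mol, 43%; an azide-tetrazole ring closure, 385 steps: +0.9 kcal/mol, 36%. A next step of this step's class has 2 points to allow for around the class's median: eight of ten or more of its steps keep within that. At the more reliable ωB97M-V/def2-TZVP the median reaction energy for the azide-tetrazole ring closure would be about -5 kcal/mol in place of +0.9 kcal/mol, so over half of the steps counted for it are downhill, not uphill.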